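`C1CC1[C:9]([CH:7]=[CH2:5])=[CH2:3].C[N:1]=[O:6]`

Before any number is quoted, the ring deserves a look. Six atoms carry all the change: N1, C3, C9, C7, C5 and O6, closed into a ring at the transition state, which is endo. Four of them come from the diene `[CH2:5]=[CH:7][C:9](=[CH2:3])C1CC1`, whose C9 bears a cyclopropyl group. The other two are the nitrogen and oxygen of `C[N:1]=[O:6]`, with a methyl group on N1.

What has to happen for `C[N:1]1[CH2:3][C:9](C2CC2)=[CH:7][CH2:5][O:6]1` to result? C3-N1 forms and C5-O6 forms. C3-C9 drops to a single bond, and C7-C5 drops to a single bond. C9-C7 rises to a double bond, and N1-O6 drops to a single bond. The drawn structures tell this and nothing about height.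

How high, then, is the saddle point? That question is incomplete until one knows which energy, which level, which medium and which zero are meant. The convention comes before any value: what follows is electronic energy at ωB97M-V/def2-TZVP on geometries from B3LYP-D3(BJ)/def2-SVP in the gas phase wherever nothing else is named, with each barrier counted from the separated molecules. With that settled, the calculation finds a barrier in electronic energy above the separated molecules at ωB97M-V/def2-TZVP//B3LYP-D3(BJ)/def2-SVP in the gas phase that comes to 12.5 kcal/mol.

Is that the only honest figure for this saddle point? The starting point of the count is the next thing to check. From where else can the count begin, when two molecules meet? For the same saddle point there is also a barrier in electronic energy above the complex of the two partners at ωB97M-V/def2-TZVP//B3LYP-D3(BJ)/def2-SVP in the gas phase that comes to 14.3 kcal/mol.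

What happens when the geometries are kept and only the level is exchanged? Laid side by side, on the geometries optimised at B3LYP-D3(BJ)/def2-SVP, the saddle point's and those of the minima on both sides, the barrier in electronic energy above the separated molecules in the gas phase comes to 2.8 kcal/mol at B3LYP-D3(BJ)/def2-SVP, 9.4 kcal/mol at B3LYP/6-31G(d), 2.6 kcal/mol at B3LYP-D3(BJ)/6-31G(d), 10.9 kcal/mol at M06-2X/def2-TZVP and 12.5 kcal/mol at ωB97M-V/def2-TZVP. How does each stand against the level that produced the geometries? For the first of them, set against B3LYP-D3(BJ)/def2-SVP, B3LYP/6-31G(d)//B3LYP-D3(BJ)/def2-SVP raises the barrier, counted from the separated molecules, by 6.6 kcal/mol, both in electronic energy in the gas phase. For the second, set against B3LYP-D3(BJ)/def2-SVP, B3LYP-D3(BJ)/6-31G(d)//B3LYP-D3(BJ)/def2-SVP moves the barrier, counted from the separated molecules, by 0.2 kcal/mol, which counts as about the same, both in electronic energy in the gas phase. For the third, set against B3LYP-D3(BJ)/def2-SVP, M06-2X/def2-TZVP//B3LYP-D3(BJ)/def2-SVP raises the barrier, counted from the separated molecules, by 8.1 kcal/mol, both in electronic energy in the gas phase.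

One question is left: how far apart do the two starting points lie? Here counted from the complex of the two partners the barrier in electronic energy at B3LYP-D3(BJ)/def2-SVP in the gas phase is 3.1 kcal/mol higher than counted from the separated molecules. One caution: in a basis of this size each partner borrows the other's basis functions once the two are close, which lowers the complex and the transition state by a few kcal/mol against the separated molecules (basis-set superposition).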